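Question: when the aryl azide and the terminal alkyne below combine to a triazole, how do the two possible orientations compare in barrier and at their transition states?

The azide `[N-:5]=[N+:2]=[N:1]c1cccc(Cl)c1` carries a meta-chlorophenyl ring on N1, N2 stands in the middle of the azide chain, and N5 is its open end. In the alkyne `[CH:6]#[C:7]CC(F)(F)F`, C7 carries the trifluoroethyl group, whose methylene links the triple bond to the trifluoromethyl group, and C6 carries hydrogen. Two bonds form on each path, and the paths differ in which azide end meets which alkyne carbon. The path named substituted carbon at substituted nitrogen, drawn as `Clc1cccc([N:1]=[N+:2]=[N-:5])c1.FC(F)(F)C[C:7]#[CH:6]>>FC(F)(F)C[c:7]1[n:1](-c2cccc(Cl)c2)[n:2][n:5][cH:6]1`, makes N1-C7 and N5-C6 and leads to `FC(F)(F)Cc1cnnn1-c1cccc(Cl)c1`. In that product the trifluoroethyl group and the chlorophenyl ring stand on neighbouring ring atoms. The path named substituted carbon at terminal nitrogen, drawn as `Clc1cccc([N:1]=[N+:2]=[N-:5])c1.FC(F)(F)C[C:7]#[CH:6]>>FC(F)(F)C[c:7]1[n:5][n:2][n:1](-c2cccc(Cl)c2)[cH:6]1`, makes N1-C6 and N5-C7 and leads to `FC(F)(F)C[c:7]1[cH:6][n:1](-c2cccc(Cl)c2)[n:2][n:5]1`. There C6, with its hydrogen, stands between the two ring atoms that bear these groups.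

From the structures one would expect only a weak electronic bias between the two orientations. The forecaster reasoned that an unconjugated trifluoroethyl group would act on the alkyne only by induction. It thought that the meta chlorine would shift the two azide ends only mildly. The forecaster judged that the two groups themselves would separate the transition states. It pictured both groups coming into the same region of space when C7 bonds to N1; that approach should need a twist that costs distortion energy. It expected the groups to end up on opposite sides of the forming ring when C7 bonds to N5. The forecaster expected that the path with the substituted carbon at the terminal nitrogen would have the lower barrier.

From here on, unless something else is named, barriers are counted from the separated molecules and given in electronic energy, in the gas phase, at ωB97M-V/def2-TZVP//B3LYP-D3(BJ)/def2-SVP. The blind forecast that the substituted carbon at terminal nitrogen path would have the lower barrier does not hold: the barrier in electronic energy above the separated molecules at ωB97M-V/def2-TZVP//B3LYP-D3(BJ)/def2-SVP in the gas phase on the substituted carbon at substituted nitrogen path, 19.4 kcal/mol, and that on the substituted carbon at terminal nitrogen path, 19.4 kcal/mol, are about the same. Set side by side, the barrier in electronic energy above the separated molecules at ωB97M-V/def2-TZVP//B3LYP-D3(BJ)/def2-SVP in the gas phase of the substituted carbon at terminal nitrogen path and that of the substituted carbon at substituted nitrogen path lie 0.0 kcal/mol apart, which counts as about the same. On the question put at the start, the substituted carbon at substituted nitrogen path and the substituted carbon at terminal nitrogen path lie too close to name a winner.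

Now the transition states themselves. For these, bond orders are Wiberg bond orders in the IAO basis, at B3LYP-D3(BJ)/def2-SVP. The transition state is early in both paths. Taking the new bonds of the path with the substituted carbon at the substituted nitrogen, N1-C7 stands at 20% of its change in bond order at the transition state of the substituted carbon at substituted nitrogen path, and N5-C6 stands at 25% of its change in bond order. Over this pair, the two forming bonds have made 23% of their change in bond order on average. This path comes to a synchronicity of 0.89 at the transition state of the substituted carbon at substituted nitrogen path.

Turning to the path with the substituted carbon at the terminal nitrogen, N1-C6 stands at 22% of its change in bond order at the transition state of the substituted carbon at terminal nitrogen path, and N5-C7 stands at 23% of its change in bond order. N5-C7 and N1-C6 are about equally far along at the transition state of the substituted carbon at terminal nitrogen path. Over this pair, the two forming bonds have made 22% of their change in bond order on average at the transition state of the substituted carbon at terminal nitrogen path. This path comes to a synchronicity of 0.97 at the transition state of the substituted carbon at terminal nitrogen path.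

Placed next to each other, the mean share of their change in bond order that the two forming bonds have made at the transition state of the substituted carbon at substituted nitrogen path, 23%, and that at the transition state of the substituted carbon at terminal nitrogen path, 22%, are about the same. On synchronicity, the synchronicity at the transition state of the substituted carbon at substituted nitrogen path, 0.89, is smaller than that at the transition state of the substituted carbon at terminal nitrogen path, 0.97. Beyond the transition states stand the two triazoles, and the reaction energy in electronic energy between the separate, relaxed molecules of the two sides at ωB97M-V/def2-TZVP//B3LYP-D3(BJ)/def2-SVP in the gas phase on the substituted carbon at terminal nitrogen path, -73.3 kcal/mol, is lower than that on the substituted carbon at substituted nitrogen path, -71.2 kcal/mol. With the energies taken straight from the geometry optimisations, the barrier in electronic energy above the separated molecules at B3LYP-D3(BJ)/def2-SVP in the gas phase on the substituted carbon at substituted nitrogen path, 13.6 kcal/mol, and that on the substituted carbon at terminal nitrogen path, 13.6 kcal/mol, are about the same.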